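`C=N[NH:7][NH2:4].[CH:3]#[CH:1]`

Look at six atoms: C1, C3, H4, N4, N7 and H7 make up the ring at the saddle point, and every bond that changes in this step lies inside that ring. You start from two molecules, `C=N[NH:7][NH2:4]` and `[CH:3]#[CH:1]`. What has to happen? Two hydrogens pass from the neighbouring nitrogens to the two carbons of the triple bond. So C1-H7 and C3-H4 form, while N7-H7 and N4-H4 break. N7-N4 rises to a double bond. C1-C3, a triple bond in `C#C`, is a double bond in `C=C`. N4 keeps its other hydrogen, and the methylene end stays as drawn, which leaves you with `[H]/N=N/N=C`.

The saddle point and the minima on both sides were optimised at B3LYP-D3(BJ)/def2-SVP, and every other level here is a single point on those geometries. Two questions are open. How high is this saddle point? And how far does that number differ from level to level?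

Energies are given in electronic energy at B3LYP-D3(BJ)/def2-SVP in the gas phase, unless something else is named, and a barrier is counted from the separated molecules. Start with the level of the geometry, where the calculation gives a barrier of 29.1 kcal/mol in electronic energy above the separated molecules at B3LYP-D3(BJ)/def2-SVP in the gas phase. For the whole step you get a reaction energy in electronic energy between the separate, relaxed molecules of the two sides at B3LYP-D3(BJ)/def2-SVP in the gas phase that comes to -22.2 kcal/mol.

Now keep those geometries and leave the dispersion term out of the energy. That single point yields a barrier of 32.7 kcal/mol in electronic energy above the separated molecules at B3LYP/def2-SVP//B3LYP-D3(BJ)/def2-SVP in the gas phase. The whole step has a reaction energy in electronic energy between the separate, relaxed molecules of the two sides at B3LYP/def2-SVP//B3LYP-D3(BJ)/def2-SVP in the gas phase that comes to -22.7 kcal/mol. What does the dispersion term do to the barrier? At B3LYP-D3(BJ)/def2-SVP, in electronic energy, the D3(BJ) dispersion term lowers the barrier, counted from the separated molecules, by 3.6 kcal/mol.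

The remaining level differs in both parts of its name, functional and basis set. Its single point yields a barrier of 40.0 kcal/mol in electronic energy above the separated molecules at M06-2X/def2-TZVP//B3LYP-D3(BJ)/def2-SVP in the gas phase. For the whole step it has a reaction energy in electronic energy between the separate, relaxed molecules of the two sides at M06-2X/def2-TZVP//B3LYP-D3(BJ)/def2-SVP in the gas phase that comes to -18.1 kcal/mol. And the shift against the level of the geometry? Going from B3LYP-D3(BJ)/def2-SVP to M06-2X/def2-TZVP//B3LYP-D3(BJ)/def2-SVP, in electronic energy in the gas phase, raises the barrier, counted from the separated molecules, by 11.0 kcal/mol.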